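One group changes, and nothing else. In one aldehyde, `O=CCc1c(F)c(F)c(F)c(F)c1F`, a pentafluorophenyl group stands on the methylene carbon. In the other, `CN(C)C(=O)CC=O`, a dimethylcarbamoyl group stands there. The partner is the same in both: `C=C/C=C/C(F)(F)F`. I write the pentafluorophenyl reaction out in full: `FC(F)(F)/[CH:1]=[CH:8]/[CH:2]=[CH2:3].Fc1c(F)c(F)c(C[CH:6]=[O:9])c(F)c1F>>Fc1c(F)c(F)c(C[C@@H:6]2[C@H:1](C(F)(F)F)[CH:8]=[CH:2][CH2:3][O:9]2)c(F)c1F`. The dimethylcarbamoyl reaction carries the same labels on its reacting atoms.

I read the drawing. C6 is the aldehyde carbon and O9 its oxygen. C1 bears the trifluoromethyl group, and C3 is the methylene end of the diene. C1-C6 forms. C3-O9 forms. A six-membered ring closes. C6-O9, C1-C8 and C2-C3 drop to single bonds, and C8-C2 rises to a double bond.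

Now I place the change. The methylene carbon is bonded to C6, and the varied group is bonded to that methylene. One carbon lies between the group and C6. The group stands on no atom that gains a bond, but on a neighbour of one.

Two things are open. Does the change reach the barrier across that carbon? Does it reach the new bonds?

The barrier comes first, and I need a convention for it. Unless something else is named, an energy here is an electronic energy at ωB97M-V/def2-TZVP on geometries from B3LYP-D3(BJ)/def2-SVP in the gas phase and a barrier is counted from the separated molecules. From the dimethylcarbamoyl member to the pentafluorophenyl member the barrier in electronic energy above the separated molecules at ωB97M-V/def2-TZVP//B3LYP-D3(BJ)/def2-SVP in the gas phase goes down by 2.0 kcal/mol, from 25.2 kcal/mol to 23.2 kcal/mol.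

Now the transition states. In each member the reacting atoms form a ring of six, endo. C6 carries the methylene, so I take C1-C6, then C3-O9. The bond orders are of Wiberg's kind, in the IAO basis, at B3LYP-D3(BJ)/def2-SVP. The pentafluorophenyl member shows lengths of 2.10 Å for C1-C6 and 1.95 Å for C3-O9 at the transition state of the pentafluorophenyl member. The dimethylcarbamoyl member shows lengths of 2.09 Å for C1-C6 and 1.98 Å for C3-O9 at the transition state of the dimethylcarbamoyl member.

How do the two compare overall? The two members are about the same in the C1-C6 distance, the mean share of their change in bond order that the two forming bonds have made and the synchronicity, all at the transition state. And the place of the saddle point along the path? The transition state is central in both members.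

Where does each step end? The reaction energy in electronic energy between the separate, relaxed molecules of the two sides at ωB97M-V/def2-TZVP//B3LYP-D3(BJ)/def2-SVP in the gas phase for the dimethylcarbamoyl member, -30.0 kcal/mol, is lower than that for the pentafluorophenyl member, -27.3 kcal/mol.

I return to the barriers for the end: the barrier in electronic energy above the separated molecules at B3LYP-D3(BJ)/def2-SVP in the gas phase for the dimethylcarbamoyl member, 18.8 kcal/mol, is higher than that for the pentafluorophenyl member, 15.8 kcal/mol.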